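What can be read off the drawing before any number is asked for? The reactant `[H]/[N:5]=[CH:4]/O[NH2:2]` is a short chain. The amino nitrogen N2 carries H2 and sits on an oxygen atom. That oxygen is bonded to the carbon C4, and C4 is drawn with a double bond to the imine nitrogen N5, which bears one hydrogen of its own. In the product `[O+](=[CH:4]/[NH2:5])/[NH-:2]` the heavy atoms are joined in the same sequence, N2 is drawn with a negative formal charge, and the oxygen is drawn positive with a double bond to C4.

Which bonds have to change? N2-H2 breaks. N5-H2 forms. C4-N5 drops to a single bond. The reacting atoms form a ring of five atoms at the transition state.

What would one say from the structures alone? The forecaster reasoned that a product with a negative nitrogen next to a positive oxygen should be much less stable than the neutral reactant. The forecaster concluded that the transition state would therefore be late. For the two bonds to H2, it reasoned that the hydrogen would not detach until the acceptor began to bind it, so that the two bonds would change together. It expected a single ascent and descent with no plateau between, a path in one stage. The forecaster thought that the cyclic arrangement should add its own cost to the cost of the unstable product, and it expected the barrier to reflect both.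

Before any of this can be tested, what do the quantities mean? On the energies, what follows is electronic energy at B3LYP-D3(BJ)/def2-SVP in the gas phase wherever nothing else is named, with each barrier counted from the minimum at the reactant end of the path. On the other quantities, the charges are IAO charges and the bond orders are of Wiberg's kind, in the IAO basis.

Now the path, from the reactant end. Where does H2 stand between its two nitrogens at a point near the start of the stretch, and what has been paid there? In the calculation, at 24% of the stretch of the path in which the bonds change the electronic energy at B3LYP-D3(BJ)/def2-SVP in the gas phase is 10.2 kcal/mol above the minimum at the reactant end of the path, with N5-H2 at 1.59 Å (bond order 0.15), N2-H2 at 1.05 Å (0.76).

The next thing to know is where along the stretch each of the two bonds to H2 reaches its midpoint. For the new bond, N5-H2 is half changed at 51% of the stretch of the path in which the bonds change; for the old one, N2-H2 is half changed at 51% of that stretch. Concerning the sequence, the blind forecast that the two bonds would change together along the path is left without a verdict here.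

Where is the top of the path? The computed profile says that the transition state comes at 73% of the stretch of the path in which the bonds change. The blind forecast that the transition state would be late holds: judged by how far the bond changes have come, the transition state is late.

What remains to look at is the product end: the same two distances to H2, and the energy beside them. There, at 99% of the stretch of the path in which the bonds change the electronic energy at B3LYP-D3(BJ)/def2-SVP in the gas phase is 30.5 kcal/mol above the minimum at the reactant end of the path, with N5-H2 at 1.06 Å (bond order 0.75), N2-H2 at 1.79 Å (0.14). As to the shape of the path, the blind forecast that the path would run in one stage holds: along the path the bonds change in one stage.

How high is the climb? The path's own level yields a barrier in electronic energy above the minimum at the reactant end of the path at B3LYP-D3(BJ)/def2-SVP in the gas phase that comes to 30.9 kcal/mol. Does a second functional on the same geometries tell of another height? It returns a barrier in electronic energy above the minimum at the reactant end of the path at ωB97M-V/def2-TZVP//B3LYP-D3(BJ)/def2-SVP in the gas phase that comes to 32.7 kcal/mol. On the height, finally, the blind forecast of 42.0 kcal/mol for the barrier in electronic energy above the minimum at the reactant end of the path at B3LYP-D3(BJ)/def2-SVP in the gas phase came out 11.1 kcal/mol too high.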